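Let us begin with what you can read straight off the drawing: `CC(=O)[C:3]#[N+:9][S-:6].C1CC1[C:8](C1CC1)=[O:2]>>CC(=O)[C:3]1=[N:9][S:6][C:8](C2CC2)(C2CC2)[O:2]1`. Look at the left-hand molecule. C3 carries an acetyl group and is drawn with a triple bond to N9. N9 bears a positive formal charge, and S6, bonded to N9, bears a negative one. C3 and S6 are therefore the two ends of a three-atom chain. Now look at its partner. C8 carries two cyclopropyl rings and a double bond to O2.

What has to change? Two bonds must form, C3-O2 and S6-C8. O2-C8 drops to a single bond, and C3-N9 is drawn as a double bond on the right. In the product, O2 is bonded to both C3 and C8, and S6 to both N9 and C8. The acetyl group stays on C3, and both cyclopropyl rings stay on C8. Count around the new ring and you reach five atoms.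

The step drawn here, read from left to right, is a 1,3-dipolar cycloaddition of a nitrile sulfide to a carbonyl group.

Now, when you say "the barrier" of this step, which number do you mean? How high is the saddle point, and does that height stay the same when the same structures go to another level?

Let us fix the terms: what follows is electronic energy at ωB97M-V/def2-TZVP on geometries from B3LYP-D3(BJ)/def2-SVP in the gas phase, with each barrier counted from the separated molecules, wherever nothing else is named. On that footing, the step has a 7.4 kcal/mol barrier at ωB97M-V/def2-TZVP//B3LYP-D3(BJ)/def2-SVP in the gas phase, in electronic energy, above the separated molecules.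

What happens when you change only the level? One set of structures, the saddle point and the minima on both sides as optimised at B3LYP-D3(BJ)/def2-SVP, gives a barrier in electronic energy above the separated molecules in the gas phase of 4.1 kcal/mol at B3LYP-D3(BJ)/def2-SVP, 8.2 kcal/mol at B3LYP-D3(BJ)/def2-TZVP, 8.7 kcal/mol at M06-2X/6-311+G(d,p), 11.1 kcal/mol at ωB97X-D/def2-TZVP and 7.4 kcal/mol at ωB97M-V/def2-TZVP.

And how does each of these stand against the level that supplied the geometries? Take them one at a time. For the first comparison, in electronic energy in the gas phase, the change from B3LYP-D3(BJ)/def2-SVP to B3LYP-D3(BJ)/def2-TZVP//B3LYP-D3(BJ)/def2-SVP raises the barrier, counted from the separated molecules, by 4.1 kcal/mol. Turn to the next one: in electronic energy in the gas phase, the change from B3LYP-D3(BJ)/def2-SVP to M06-2X/6-311+G(d,p)//B3LYP-D3(BJ)/def2-SVP raises the barrier, counted from the separated molecules, by 4.6 kcal/mol. For the third, in electronic energy in the gas phase, the change from B3LYP-D3(BJ)/def2-SVP to ωB97X-D/def2-TZVP//B3LYP-D3(BJ)/def2-SVP raises the barrier, counted from the separated molecules, by 7.0 kcal/mol.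

Where does the step lead? The step has a reaction energy of -14.0 kcal/mol at B3LYP-D3(BJ)/def2-SVP in the gas phase, in electronic energy, between the minima at the two ends of the path. The same step has a reaction energy of -24.0 kcal/mol at ωB97M-V/def2-TZVP//B3LYP-D3(BJ)/def2-SVP in the gas phase, in electronic energy, between the minima at the two ends of the path.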